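`C[CH:6](C)[C:3](N)([OH:4])[NH:10][CH:9]=[O:2]`

Two bonds have to be made, C9-C6 and O2-H4, and two have to be broken, C6-C3 and O4-H4. The reactant `C[CH:6](C)[C:3](N)([OH:4])[NH:10][CH:9]=[O:2]` carries on C3 four different neighbours: the isopropyl carbon C6, an amino group, the hydroxyl oxygen O4 with its hydrogen H4, and the nitrogen N10. On the other side of N10 stands the formyl carbon C9 with its doubly bonded oxygen O2. In the product `C[CH:6](C)[CH:9]([OH:2])[NH:10][C:3](N)=[O:4]` the isopropyl group has left C3 and sits on C9, while H4 has passed from O4 to O2. The bond C3-O4 rises to a double bond, and C9-O2 drops to a single bond; N10 stays joined to both carbons throughout. The plain structures are `C[CH:6](C)[C:3](N)([OH:4])[NH:10][CH:9]=[O:2]` and `C[CH:6](C)[CH:9]([OH:2])[NH:10][C:3](N)=[O:4]`: a formamide bearing a hydroxyl group at the neighbouring carbon becomes a urea bearing a hydroxyl group at the carbon that was the formyl carbon. The atoms C6, C3, O4, H4, O2 and C9 can be linked in a closed chain through the bonds that change, and at the transition state the reacting atoms form a ring of six atoms.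

Several things are open. Does the isopropyl carbon leave C3 while the hydrogen is still on O4, or does the hydrogen move along with it? Where on the path does the transition state lie? How high is the barrier of a migration that cuts a carbon-carbon bond?

Two conventions are needed for the answers: the bond orders are of Wiberg's kind, in the IAO basis, and what follows is electronic energy at B3LYP-D3(BJ)/def2-SVP in the gas phase wherever nothing else is named, with each barrier counted from the minimum at the reactant end of the path.

The place to begin is the reactant end of the path, with attention to the two carbon contacts of C6 and to the position of H4 between its two oxygens. In the calculation, 4% into the stretch of the path in which the bonds change, the electronic energy at B3LYP-D3(BJ)/def2-SVP in the gas phase stands at 59.1 kcal/mol above the minimum at the reactant end of the path; C9-C6 is 2.46 Å long (bond order 0.06), O2-H4 is 1.86 Å long (0.07), C6-C3 is 1.97 Å long (0.71), O4-H4 is 0.98 Å long (0.79).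

Next comes the question of the summit. On the computed path the transition state comes at 41% of the stretch of the path in which the bonds change, and judged by how far the bond changes have come, the transition state is early. The top of the profile is a barrier in electronic energy above the minimum at the reactant end of the path at B3LYP-D3(BJ)/def2-SVP in the gas phase that comes to 72.3 kcal/mol. A single-point energy on the same geometries yields a barrier in electronic energy above the minimum at the reactant end of the path at ωB97M-V/def2-TZVP//B3LYP-D3(BJ)/def2-SVP in the gas phase that comes to 76.4 kcal/mol.

Beyond the summit the thing to look at is H4 and its distances to O4 and O2, and beside it the distance of C6 from the carbon it started on. Here 76% into the stretch of the path in which the bonds change, the electronic energy at B3LYP-D3(BJ)/def2-SVP in the gas phase stands at 52.1 kcal/mol above the minimum at the reactant end of the path; C9-C6 is 1.93 Å long (bond order 0.76), O2-H4 is 1.24 Å long (0.51), C6-C3 is 2.46 Å long (0.03), O4-H4 is 1.29 Å long (0.35).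

What remains is the sequence of the carbon shift and the hydrogen transfer. For the two bonds of the hydrogen, along the path O4-H4 and O2-H4 change together. Set against the departure of the isopropyl carbon, along the path C6-C3 changes before O4-H4.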